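`c1cncc(-c2cc[c:3]([N:8]=[N+:5]=[N-:6])[n:4]c2)c1`

Question: for the step drawn below, how high is the barrier, and how far does that number differ from level to level?

On the left, an azide group, the chain N8, N5, N6, sits on C3 through N8, and the ring nitrogen N4 is the direct neighbour of C3: `c1cncc(-c2cc[c:3]([N:8]=[N+:5]=[N-:6])[n:4]c2)c1>>c1cncc(-c2cc[c:3]3[n:8][n:5][n:6][n:4]3c2)c1`. A second pyridine ring is bonded to the same ring at the carbon para to C3. In the drawing N5 carries a positive formal charge and N6 a negative one. N6 is the end of the chain, and N4-N6 is the new bond that closes the ring. The product has a five-membered ring fused to a six-membered ring, and the second pyridine ring stays in place. The step drawn here, read from left to right, is an azide-tetrazole ring closure.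

The saddle point of this step and the minima on both sides were optimised at B3LYP-D3(BJ)/def2-SVP, and every other level is a single point on those geometries. Three questions are open. How high is the barrier at the level of the geometries? What does each other level give for the same structures? How far does each of them stand from the geometry's own level?

Energies are given in electronic energy at B3LYP-D3(BJ)/def2-SVP in the gas phase, unless something else is named, and a barrier is counted from the reactant at its lowest located minimum. The answer starts from a barrier in electronic energy above the reactant at its lowest located minimum at B3LYP-D3(BJ)/def2-SVP in the gas phase that comes to 20.9 kcal/mol. The single point that changes the basis set alone returns a barrier in electronic energy above the reactant at its lowest located minimum at B3LYP-D3(BJ)/6-31G(d)//B3LYP-D3(BJ)/def2-SVP in the gas phase that comes to 18.0 kcal/mol. Two levels then share another functional name, and with the basis set just used the calculation has a barrier in electronic energy above the reactant at its lowest located minimum at M06-2X/6-31G(d)//B3LYP-D3(BJ)/def2-SVP in the gas phase that comes to 21.4 kcal/mol. The second basis set of that pair brings a barrier in electronic energy above the reactant at its lowest located minimum at M06-2X/6-311+G(d,p)//B3LYP-D3(BJ)/def2-SVP in the gas phase that comes to 22.8 kcal/mol. The remaining level, with a third name, yields a barrier in electronic energy above the reactant at its lowest located minimum at ωB97X-D/6-311+G(d,p)//B3LYP-D3(BJ)/def2-SVP in the gas phase that comes to 21.2 kcal/mol.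

Now the reaction energies, in the same order of levels. The step starts with a reaction energy in electronic energy between the separate, relaxed molecules of the two sides at B3LYP-D3(BJ)/def2-SVP in the gas phase that comes to 2.1 kcal/mol. Next stands a reaction energy in electronic energy between the separate, relaxed molecules of the two sides at B3LYP-D3(BJ)/6-31G(d)//B3LYP-D3(BJ)/def2-SVP in the gas phase that comes to -1.3 kcal/mol. The pair that shares a name has a reaction energy in electronic energy between the separate, relaxed molecules of the two sides at M06-2X/6-31G(d)//B3LYP-D3(BJ)/def2-SVP in the gas phase that comes to -4.2 kcal/mol. Its partner has a reaction energy in electronic energy between the separate, relaxed molecules of the two sides at M06-2X/6-311+G(d,p)//B3LYP-D3(BJ)/def2-SVP in the gas phase that comes to -1.8 kcal/mol. The remaining level closes the series with a reaction energy in electronic energy between the separate, relaxed molecules of the two sides at ωB97X-D/6-311+G(d,p)//B3LYP-D3(BJ)/def2-SVP in the gas phase that comes to -2.6 kcal/mol.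

That leaves the shifts of the barrier, level by level. For the single point that changes the basis set alone, set against B3LYP-D3(BJ)/def2-SVP, B3LYP-D3(BJ)/6-31G(d)//B3LYP-D3(BJ)/def2-SVP lowers the barrier, counted from the reactant at its lowest located minimum, by 2.8 kcal/mol, both in electronic energy in the gas phase. For the first of the pair, set against B3LYP-D3(BJ)/def2-SVP, M06-2X/6-31G(d)//B3LYP-D3(BJ)/def2-SVP moves the barrier, counted from the reactant at its lowest located minimum, by 0.5 kcal/mol, which counts as about the same, both in electronic energy in the gas phase. For its partner, set against B3LYP-D3(BJ)/def2-SVP, M06-2X/6-311+G(d,p)//B3LYP-D3(BJ)/def2-SVP raises the barrier, counted from the reactant at its lowest located minimum, by 1.9 kcal/mol, both in electronic energy in the gas phase. For the remaining level, set against B3LYP-D3(BJ)/def2-SVP, ωB97X-D/6-311+G(d,p)//B3LYP-D3(BJ)/def2-SVP moves the barrier, counted from the reactant at its lowest located minimum, by 0.4 kcal/mol, which counts as about the same, both in electronic energy in the gas phase.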